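`N#C[C:9]1=[C:8](c2c(F)c(F)c(F)c(F)c2F)[C@H:1]2O[C@@H:3]1[CH:7]=[CH:5]2`

Both substituents of this bicyclic ether stand on one alkene: C9 carries a cyano group and C8 a pentafluorophenyl group. The bridgeheads C1 and C3 each bear one hydrogen and are linked through the ring oxygen, and C5 and C7 form an unsubstituted two-carbon bridge between them. The pentafluorophenyl group thus stands next to C1, and the cyano group next to C3. The step as drawn is `N#C[C:9]1=[C:8](c2c(F)c(F)c(F)c(F)c2F)[C@H:1]2O[C@@H:3]1[CH:7]=[CH:5]2>>N#C[c:9]1[c:8](-c2c(F)c(F)c(F)c(F)c2F)[cH:1]o[cH:3]1.[CH:5]#[CH:7]`.

As drawn, from left to right, this step is a retro-Diels-Alder loss of an alkyne from a 7-oxanorbornadiene to a furan.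

C1-C5 and C3-C7 break, and each of them joins a bridgehead to the unsubstituted bridge. As drawn, C8-C9 drops to a single bond, while C1-C8 and C9-C3 each rise to a double bond and C5-C7 rises to a triple bond. C5 and C7 leave as one molecule, and C1, C3, C8, C9 and the oxygen remain as a five-membered ring. How high is the saddle point of this step, and what happens to that number when the level changes on unchanged geometries?

The saddle point and the minima on both sides were optimised at B3LYP-D3(BJ)/def2-SVP, and every other level here is a single point on those geometries. What follows is electronic energy at B3LYP-D3(BJ)/def2-SVP in the gas phase wherever nothing else is named, with each barrier counted from the reactant at its lowest located minimum.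

The shifts come one level at a time. For the first of the other levels, in electronic energy in the gas phase, the change from B3LYP-D3(BJ)/def2-SVP to M06-2X/def2-TZVP//B3LYP-D3(BJ)/def2-SVP moves the barrier, counted from the reactant at its lowest located minimum, by 0.4 kcal/mol, which counts as about the same. For the second, which shares its basis set with the first, in electronic energy in the gas phase, the change from B3LYP-D3(BJ)/def2-SVP to ωB97M-V/def2-TZVP//B3LYP-D3(BJ)/def2-SVP raises the barrier, counted from the reactant at its lowest located minimum, by 3.3 kcal/mol. The third keeps the basis set of the geometry's own level, and there in electronic energy in the gas phase, the change from B3LYP-D3(BJ)/def2-SVP to ωB97X-D/def2-SVP//B3LYP-D3(BJ)/def2-SVP raises the barrier, counted from the reactant at its lowest located minimum, by 5.5 kcal/mol.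

What, then, are the barriers themselves? With the geometry's own level at the head and the others in the same order, the barrier in electronic energy above the reactant at its lowest located minimum in the gas phase, always with the saddle point and the minima on both sides as optimised at B3LYP-D3(BJ)/def2-SVP, comes to 39.9 kcal/mol at B3LYP-D3(BJ)/def2-SVP, 40.3 kcal/mol at M06-2X/def2-TZVP, 43.2 kcal/mol at ωB97M-V/def2-TZVP and 45.4 kcal/mol at ωB97X-D/def2-SVP.

What energy lies between the two sides of the reaction? The calculation gives a reaction energy of 19.0 kcal/mol in electronic energy between the separate, relaxed molecules of the two sides at B3LYP-D3(BJ)/def2-SVP in the gas phase. Next comes a reaction energy of 15.2 kcal/mol in electronic energy between the separate, relaxed molecules of the two sides at M06-2X/def2-TZVP//B3LYP-D3(BJ)/def2-SVP in the gas phase. After that stands a reaction energy of 18.7 kcal/mol in electronic energy between the separate, relaxed molecules of the two sides at ωB97M-V/def2-TZVP//B3LYP-D3(BJ)/def2-SVP in the gas phase. The list closes with a reaction energy of 22.0 kcal/mol in electronic energy between the separate, relaxed molecules of the two sides at ωB97X-D/def2-SVP//B3LYP-D3(BJ)/def2-SVP in the gas phase.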